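On seeing the two structures, the forecaster thought of what the chlorinated ring would have to give up. Drawn out, the step is `Cl[c:4]1o[cH:8][cH:9][cH:7]1.FC[CH:5]=[O:3]>>FC[C@@H:5]1[C@@:4]2(Cl)O[C@H:8]([CH:9]=[CH:7]2)[O:3]1`. The step drawn here, read from left to right, is a hetero-Diels-Alder reaction of a diene with a heterodienophile. Partner A is `Cl[c:4]1[cH:7][cH:9][cH:8]o1`, which bears C4, C7, C8 and C9, and partner B is `[O:3]=[CH:5]CF`, which bears O3 and C5. Two bonds form, C4-C5 and C8-O3. C4 carries the chlorine and C5 the fluoromethyl group, while the ring oxygen stays bonded to C4 and C8. C7-C9 rises to a double bond, and C4-C7, C9-C8 and C5-O3 each drop to a single bond.

The forecaster reasoned that dearomatizing this ring would cost a good deal. It expected the carbonyl group to be a weak reaction partner, with no catalyst there to polarize it. The forecaster thought the fluoromethyl group should make C5 more electrophilic and help somewhat. The chlorine was thought to raise the nucleophilic character of C4, which is probably mistaken, since chlorine pulls electron density from its own carbon and should leave C8 the more nucleophilic end. The forecaster concluded that the costs would outweigh this help.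

For the geometry, the forecaster reasoned from its view of the chlorine that a nucleophilic C4 would attack the electrophilic C5 and that C4-C5 would be the more advanced bond. It expected O3 to approach C8 only loosely, since an oxygen bond should form late when the carbonyl carbon is under attack. The forecaster judged that the cost of dearomatizing the ring and the stretched C8-O3 contact would balance an advanced carbon-carbon bond, and that the transition state would be central.

Now to the calculation. In the separate partners, the gap from the HOMO of partner B to the LUMO of partner A at B3LYP-D3(BJ)/def2-SVP, 7.4 eV, is larger than the gap from the HOMO of partner A to the LUMO of partner B at B3LYP-D3(BJ)/def2-SVP, 5.0 eV. What follows is electronic energy at ωB97M-V/def2-TZVP on geometries from B3LYP-D3(BJ)/def2-SVP in the gas phase, with each barrier counted from the separated molecules, wherever nothing else is named. For the step as a whole, the calculation gives a reaction energy that comes to -2.2 kcal/mol between the separate, relaxed molecules of the two sides, in electronic energy at ωB97M-V/def2-TZVP//B3LYP-D3(BJ)/def2-SVP in the gas phase. The path runs in one stage. At its top stands a barrier that comes to 21.6 kcal/mol above the separated molecules, in electronic energy at ωB97M-V/def2-TZVP//B3LYP-D3(BJ)/def2-SVP in the gas phase. The blind forecast of 29.0 kcal/mol for the barrier in electronic energy above the separated molecules at ωB97M-V/def2-TZVP//B3LYP-D3(BJ)/def2-SVP in the gas phase lies 7.4 kcal/mol over the calculated value.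

Next comes the geometry of that top point, where the optimised structure has C4-C5 measuring 1.90 Å at the transition state. The forecast of 2.05 Å for C4-C5 is 0.15 Å longer than the calculated value and counts as a hit. The oxygen end of the new ring shows C8-O3 measuring 1.99 Å. The forecast of 2.40 Å for C8-O3 is 0.41 Å longer than the calculated value. Set beside these, the path closes with C4-C5 measuring 1.57 Å at the product end of the path and C8-O3 measuring 1.45 Å.

Bonding itself comes next, and by bond order is meant the Wiberg bond order in the IAO basis, by charge the IAO charge, at B3LYP-D3(BJ)/def2-SVP. The two new contacts carry a C4-C5 bond order of 0.55 at the transition state and a C8-O3 bond order of 0.38. In the old framework of partner A there is a C7-C9 bond order of 1.61, a C4-C7 bond order of 1.18 and a C9-C8 bond order of 1.24. The carbonyl group of partner B shows a C5-O3 bond order of 1.35. Put as progress, C4-C5 has made 60% of its change in bond order, and C8-O3 has made 42% of its change in bond order. The two forming bonds have made 51% of their change in bond order on average. On the look of this saddle point, the blind forecast that the transition state would be central holds: this is a central transition state.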